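`C[N-:1][N+:2]#[C:4]c1ccc(F)cc1.C[C:9]#[CH:6]`

How do these two molecules end up in one new ring, and how high is the climb on the way?

Let us begin with the ring of atoms in which the bonds change: N1, N2, C4, C6 and C9, five atoms in all. The reaction as drawn is `C[N-:1][N+:2]#[C:4]c1ccc(F)cc1.C[C:9]#[CH:6]>>C[n:1]1[n:2][c:4](-c2ccc(F)cc2)[cH:6][c:9]1C`. Read the left-hand molecule along its chain. N1 carries a methyl group and a formal negative charge, and it is joined to N2, which carries a formal positive charge. N2 is triple-bonded to C4, and C4 bears a benzene ring with a fluorine opposite the point of attachment. In the right-hand molecule, C9 carries a methyl group and is triple-bonded to C6, which carries a hydrogen.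

As drawn, from left to right, this step is a 1,3-dipolar cycloaddition of a nitrile imine to an alkyne.

Two bonds form, C4-C6 and N1-C9. The chain N1, N2, C4 has its two ends joined to the pair C6 and C9, so a ring closes. C4-N2 and C6-C9 are triple bonds on the left and ring bonds on the right. In the drawn product, the methyl group on C9 stands beside the methyl group on N1, and the hydrogen on C6 stands between the two carbons C4 and C9.

That leaves some open questions. Where on the path does the transition state lie, and how high does it stand? Do the two new bonds change together, or one after the other?

We need two conventions for the walk along the path. What follows is electronic energy at B3LYP-D3(BJ)/def2-SVP in the gas phase wherever nothing else is named, with each barrier counted from the complex of the two partners. Also, by bond order is meant the Wiberg bond order in the IAO basis.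

Take the two gaps that have to close, C4 to C6 and N1 to C9, and see where they stand. At 20% of the stretch of the path in which the bonds change the electronic energy at B3LYP-D3(BJ)/def2-SVP in the gas phase is 12.3 kcal/mol above the complex of the two partners, with C4-C6 at 2.32 Å (bond order 0.22), N1-C9 at 2.50 Å (0.16).

Now for the place of the saddle point. The transition state lies at 20% of the stretch of the path in which the bonds change. Judged by how far the bond changes have come, the transition state is early.

How high is it? In the calculation the climb comes out as a barrier of 12.3 kcal/mol in electronic energy above the complex of the two partners at B3LYP-D3(BJ)/def2-SVP in the gas phase. Beside it stands a barrier of 14.2 kcal/mol in electronic energy above the complex of the two partners at ωB97M-V/def2-TZVP//B3LYP-D3(BJ)/def2-SVP in the gas phase.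

How many stages does the path have? The path runs in one stage.

Back to the two new bonds, then: at what point of the stretch does each one reach the middle of its change? C4-C6 is half changed at 45% of the stretch of the path in which the bonds change. N1-C9 is half changed at 56% of that stretch.

Look at the same two gaps once more, further along the path. At 76% of the stretch of the path in which the bonds change the electronic energy at B3LYP-D3(BJ)/def2-SVP in the gas phase is 52.5 kcal/mol below the complex of the two partners, with C4-C6 at 1.58 Å (bond order 1.07), N1-C9 at 1.78 Å (0.89).

The point at 76% of that stretch is not the path's end: its energy stands 52.3 kcal/mol above the minimum at the product end of the path. The calculation finds a -104.8 kcal/mol reaction energy in electronic energy between the minima at the two ends of the path at B3LYP-D3(BJ)/def2-SVP in the gas phase.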